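Look at the reactant before anything else: `[H]/N=C([N:2]=[CH2:3])/[C:8](N)=[CH:1]\N`. You see a methylene end, C3, doubly bonded to N2, and N2 hangs on a carbon that also carries an imine group. That same carbon is joined to C8. C8 bears an amino group and is doubly bonded to C1, and C1 bears an amino group of its own and one hydrogen.

Now the product: `[H]/N=C1\[N:2]([CH2-:3])[C@H:1](N)[C:8]1=[NH2+]`. What has happened? C1-N2 forms, so a four-membered ring closes, made of N2, C1, C8 and the imine-bearing carbon. C3-N2 drops to a single bond, and C3 is drawn with a negative formal charge. C8-C1 drops to a single bond as well, while the amino group on C8 is drawn as a doubly bonded nitrogen with a positive formal charge. One neutral open chain, one ring with separated formal charges.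

The saddle point and the minima on both sides of it were optimised at B3LYP-D3(BJ)/def2-SVP; every other level is a single point on those structures. So what do you ask? How high is the barrier at the level of the optimisation? What do the remaining three levels give for it? And by how much does each of them differ from the first?

One convention first: unless something else is named, an energy here is an electronic energy at B3LYP-D3(BJ)/def2-SVP in the gas phase, and a barrier is counted from the minimum at the reactant end of the path.

Now the barriers, all four side by side: with the saddle point and the minima on both sides kept as optimised at B3LYP-D3(BJ)/def2-SVP, the barrier in electronic energy above the minimum at the reactant end of the path in the gas phase comes to 47.9 kcal/mol at B3LYP-D3(BJ)/def2-SVP, 47.3 kcal/mol at B3LYP/def2-SVP, 51.8 kcal/mol at M06-2X/def2-TZVP and 52.2 kcal/mol at ωB97M-V/def2-TZVP.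

The reaction energies come next. At the level of the optimisation you find a reaction energy in electronic energy between the minima at the two ends of the path at B3LYP-D3(BJ)/def2-SVP in the gas phase that comes to 38.9 kcal/mol. Leaving out the dispersion term gives a reaction energy in electronic energy between the minima at the two ends of the path at B3LYP/def2-SVP//B3LYP-D3(BJ)/def2-SVP in the gas phase that comes to 38.3 kcal/mol. The third level yields a reaction energy in electronic energy between the minima at the two ends of the path at M06-2X/def2-TZVP//B3LYP-D3(BJ)/def2-SVP in the gas phase that comes to 40.9 kcal/mol. The fourth yields a reaction energy in electronic energy between the minima at the two ends of the path at ωB97M-V/def2-TZVP//B3LYP-D3(BJ)/def2-SVP in the gas phase that comes to 42.7 kcal/mol.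

What remains are the shifts of the barrier, in the same order of levels. To begin, set against B3LYP-D3(BJ)/def2-SVP, B3LYP/def2-SVP//B3LYP-D3(BJ)/def2-SVP moves the barrier, counted from the minimum at the reactant end of the path, by 0.6 kcal/mol, which counts as about the same, both in electronic energy in the gas phase. Next, set against B3LYP-D3(BJ)/def2-SVP, M06-2X/def2-TZVP//B3LYP-D3(BJ)/def2-SVP raises the barrier, counted from the minimum at the reactant end of the path, by 4.0 kcal/mol, both in electronic energy in the gas phase. Finally, set against B3LYP-D3(BJ)/def2-SVP, ωB97M-V/def2-TZVP//B3LYP-D3(BJ)/def2-SVP raises the barrier, counted from the minimum at the reactant end of the path, by 4.4 kcal/mol, both in electronic energy in the gas phase.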